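On the left of the reaction stands `COC(=O)[C:1]#[N+:4][N-:5]C`. Its carbon C1 carries a methyl ester group and is drawn with a triple bond to N4. N4 carries no group of its own and holds the formal positive charge. Its neighbour N5 holds the formal negative charge and carries a methyl group. In the partner `CC(=O)OC[C:7]#[C:9]C`, C7 and C9 are the two carbons of the triple bond, and the groups on them differ: C7 carries a methylene group bonded to the oxygen of an acetate, and C9 carries a methyl group. The chain C1, N4, N5 has C1 and N5 as its ends, and each of these ends is bonded to one carbon of the alkyne in the drawn product, `COC(=O)[c:1]1[n:4][n:5](C)[c:9](C)[c:7]1COC(C)=O`: C1 to C7 and N5 to C9. Two bonds form, C1-C7 and N5-C9, and they close a ring of five atoms: C1, N4, N5, C9 and C7. C1-N4 and C7-C9 are triple on the left of the drawing and ring bonds on the right. Every group named so far stays on its atom in the drawn product: the ester group on C1, the methyl groups on N5 and C9, and the acetate-bearing methylene group on C7.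

The step drawn here, read from left to right, is a 1,3-dipolar cycloaddition of a nitrile imine to an alkyne.

With the structures read, the open matters concern the path itself. The level is B3LYP-D3(BJ)/def2-SVP in the gas phase and the energies are given in electronic energy, unless something else is named; a barrier is counted from the complex of the two partners. Bond orders are Wiberg bond orders in the IAO basis. Where along the path does the transition state lie? The transition state lies at 20% of the stretch of the path in which the bonds change. How far have the bond changes come at that point? Judged by how far the bond changes have come at the transition state, 15% on average (under 40% early, over 60% late), the transition state is early; the per cent of the stretch says where it lies on the way, which is another measure. How high does the transition state stand? The calculation gives a barrier of 10.0 kcal/mol in electronic energy above the complex of the two partners at B3LYP-D3(BJ)/def2-SVP in the gas phase. Beside it stands a barrier of 11.7 kcal/mol in electronic energy above the complex of the two partners at ωB97M-V/def2-TZVP//B3LYP-D3(BJ)/def2-SVP in the gas phase. Along the path the bonds change in one stage.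

The atoms to watch are C1 and C7 on one side, N5 and C9 on the other. How far apart are these two pairs further along the path? At 50% of the stretch of the path in which the bonds change the electronic energy at B3LYP-D3(BJ)/def2-SVP in the gas phase is 4.4 kcal/mol below the complex of the two partners, with C1-C7 at 1.92 Å (bond order 0.69), N5-C9 at 2.14 Å (0.51). C1 and C7, and N5 and C9, stay the atoms to look at. At 98% of that stretch the energy is -78.7 kcal/mol, with C1-C7 at 1.48 Å (bond order 1.21), N5-C9 at 1.45 Å (1.16). At 98% of that stretch the path is not yet at its end: the energy there lies 29.1 kcal/mol above the minimum at the product end of the path. The step has a -107.8 kcal/mol reaction energy in electronic energy between the minima at the two ends of the path at B3LYP-D3(BJ)/def2-SVP in the gas phase.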